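A propanoyl group on oxygen, a methyl group on the carbon of a carbon-nitrogen double bond and a furan ring on that nitrogen are the groups at the reacting atoms of `CC[C:6](=O)[O:2]/[C:5](C)=[N:8]/c1ccco1>>CC[C:6](=O)[N:8](c1ccco1)[C:5](C)=[O:2]`. The step drawn here, read from left to right, is a Mumm rearrangement. The reactant is an isoimide: O2 joins the carbonyl carbon C6, which also bears an ethyl group and a carbonyl oxygen, to C5, which also bears the methyl group and is double-bonded to N8. N8 is attached to the furan ring at the ring carbon next to the ring oxygen. The product is an imide: N8 carries three carbon substituents, namely C6 of the propanoyl group, C5 of an acetyl group and the furan ring carbon. C6 passes from O2 to N8: N8-C6 forms and O2-C6 breaks. C5-O2 rises to a double bond and C5-N8 drops to a single bond. As its zero a barrier has the reactant at its lowest located minimum; nothing was optimised in a solvent model: the gas-phase geometries are kept, and the energy in such a model is computed on them as they are; barriers are told in electronic energy, at B3LYP-D3(BJ)/def2-SVP. This step's barrier stands at 18.5 kcal/mol in a conductor-like polarizable continuum model of acetonitrile and at 17.8 kcal/mol in the SMD (solvation model based on density) continuum model of acetonitrile; the shift with the change of model is -0.7 kcal/mol. In the class as counted, 155 steps, the median of the shifts is -0.5 kcal/mol, and -0.8 kcal/mol to -0.3 kcal/mol is the span of eight in ten; this step, itself counted, lies within that span. With a further step of the class in view, take 0.5 kcal/mol off its barrier in the conductor-like model of acetonitrile to estimate the one in the SMD model of acetonitrile, the margin being 0.3 kcal/mol (so far does the span reach from its median); the margin takes up the spread of the shift: how near a continuum model comes to a real solvent is another matter; more than half of the median shift is margin here (0.3 kcal/mol of 0.5 kcal/mol): the direction carries to a further step, the size much less so. With this step's own numbers the rule reads 18.5 kcal/mol less 0.5 kcal/mol, or 18.0 kcal/mol; the barrier computed in the SMD model of acetonitrile is 17.8 kcal/mol, and that leaves 0.2 kcal/mol, inside the margin; had nothing been taken off, 0.7 kcal/mol would lie between the two.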